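Here is the molecule on the board, `CC(C)[C:3]1=[CH:4][C:2](=O)[C@H:6]1F`, and we begin with what sits around the reacting atoms. C2 carries the carbonyl oxygen. C3 carries the isopropyl group and is double-bonded to C4, which holds one hydrogen. C6 carries fluorine and one hydrogen, and it is joined to both C2 and C3, so the four carbons close a four-membered ring. Beside it we write `CC(C)[C:3]1=[CH:4][C:2](=O)[C@@H:6]1F`, the mirror image, with the opposite configuration at C6 and everything else in place.

Now, what has to happen on both paths? C2-C6 breaks, and it is the one bond that goes. C2-C4 rises to a double bond, C3-C6 rises to a double bond, and C4-C3 drops to a single bond. The ring is gone, an open chain stands on the board, and C2 is now the middle atom of a ketene arm. The bonds are the same on both paths, so the fork lies in the name of the alkene. We write the two paths out: `CC(C)[C:3]1=[CH:4][C:2](=O)[C@H:6]1F>>CC(C)/[C:3]([CH:4]=[C:2]=O)=[CH:6]\F` leads to the E-alkene, and `CC(C)[C:3]1=[CH:4][C:2](=O)[C@@H:6]1F>>CC(C)/[C:3]([CH:4]=[C:2]=O)=[CH:6]/F` leads to the Z-alkene. The starting rings are drawn as mirror images, but the hand is arbitrary: either enantiomer can take either path. In the E-alkene product fluorine stands cis to the isopropyl group; in the Z-alkene product it stands cis to the ketene arm.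

Before any number, here is what a forecaster made of the drawings. The forecaster reasoned that the sense of rotation at C6 would decide the place of fluorine on the new double bond. The forecaster reasoned that outward rotation would keep the fluorine lone pair away from the forming pi system and would give the E-alkene. The forecaster argued that inward rotation would force a repulsive overlap of that lone pair with the forming lobes, and that it would push fluorine toward the ketene arm and the carbonyl oxygen. The forecaster judged that the isopropyl group on C3 would affect both paths almost equally. The forecaster expected that the E-alkene path would have the lower barrier, and it guessed a size for the gap.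

The level is ωB97M-V/def2-TZVP//B3LYP-D3(BJ)/def2-SVP in the gas phase and the energies are given in electronic energy, unless something else is named; a barrier is counted from the reactant at its lowest located minimum. The blind forecast that the E-alkene path would have the lower barrier holds: the barrier in electronic energy above the reactant at its lowest located minimum at ωB97M-V/def2-TZVP//B3LYP-D3(BJ)/def2-SVP in the gas phase on the Z-alkene path, 38.5 kcal/mol, is higher than that on the E-alkene path, 26.3 kcal/mol. As for the size of the separation, the blind forecast of 8.0 kcal/mol for the gap by which the E-alkene path would lie below the other, both barriers taken in electronic energy above the reactant at its lowest located minimum at ωB97M-V/def2-TZVP//B3LYP-D3(BJ)/def2-SVP in the gas phase, came out 4.2 kcal/mol too small.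

In the calculation, the barrier in electronic energy above the reactant at its lowest located minimum at ωB97M-V/def2-TZVP//B3LYP-D3(BJ)/def2-SVP in the gas phase of the Z-alkene path lies 12.2 kcal/mol above that of the E-alkene path. The E-alkene path is favoured over the Z-alkene path, of the paths computed.

Now we walk up to the two saddle points and look at C2-C6 there. The bond orders are of Wiberg's kind, in the IAO basis, at B3LYP-D3(BJ)/def2-SVP. At these two structures, the two paths are about the same in the C2-C6 distance and the share of its change in bond order that C2-C6 has made, all at the transition state. Where on each path does the saddle point stand? The transition state is central in both paths.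

Next we compare the open products with the ring. For the energies of the two openings, the reaction energy in electronic energy between the separate, relaxed molecules of the two sides at ωB97M-V/def2-TZVP//B3LYP-D3(BJ)/def2-SVP in the gas phase on the Z-alkene path, -0.6 kcal/mol, is lower than that on the E-alkene path, 1.6 kcal/mol.

We close on the barriers once more: the barrier in electronic energy above the reactant at its lowest located minimum at B3LYP-D3(BJ)/def2-SVP in the gas phase on the E-alkene path, 22.6 kcal/mol, is lower than that on the Z-alkene path, 35.7 kcal/mol.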